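What has to be known at the outset is where the frontier orbitals of the two molecules lie, and for that the molecules need names: partner A is `[CH2:5]=[CH:7][C:9](=[CH2:1])OC`, which bears C1, C5, C7 and C9, and partner B is `C[C:3](=[S:4])c1ccccc1`, which bears C3 and S4. The calculation places the HOMO of partner A at -6.0 eV at B3LYP-D3(BJ)/def2-SVP and the LUMO of partner A at -0.8 eV at B3LYP-D3(BJ)/def2-SVP. Partner B comes with the HOMO of partner B at -5.9 eV at B3LYP-D3(BJ)/def2-SVP and the LUMO of partner B at -2.5 eV at B3LYP-D3(BJ)/def2-SVP. Which pairing of a filled orbital with an empty one is the closer? Here the gap from the HOMO of partner A to the LUMO of partner B at B3LYP-D3(BJ)/def2-SVP, 3.5 eV, is smaller than the gap from the HOMO of partner B to the LUMO of partner A at B3LYP-D3(BJ)/def2-SVP, 5.1 eV.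

Those are orbitals of separate molecules, and a sceptic asks next what the drawing itself demands. The reaction as drawn is `CO[C:9]([CH:7]=[CH2:5])=[CH2:1].C[C:3](c1ccccc1)=[S:4]>>CO[C:9]1=[CH:7][CH2:5][S:4][C@@:3](C)(c2ccccc2)[CH2:1]1`. The step drawn here, read from left to right, is a hetero-Diels-Alder reaction of a diene with a thiocarbonyl compound. C1 and C5 are the two methylene ends of partner A, and C9 carries the methoxy group. C3 carries a methyl group and a phenyl group and is joined to S4. Two bonds form, C1-C3 and C5-S4, and a six-membered ring closes. C3-S4 drops to a single bond, C1-C9 and C7-C5 drop to single bonds, and C9-C7 rises to a double bond. Three things are open: how long the new bonds are at the saddle point, how far each has come, and where that point lies between the two ends.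

This transition state is exo, and it has a single imaginary frequency of 373i cm-1. Its optimised structure has 2.24 Å for C1-C3 and 2.50 Å for C5-S4 at the transition state. The path ends with C1-C3 measuring 1.56 Å at the product end of the path and C5-S4 measuring 1.86 Å. Lengths of a carbon-carbon and a carbon-sulfur contact sit on two different scales, and a common measure is needed. Charges are IAO charges and bond orders are Wiberg bond orders in the IAO basis, at B3LYP-D3(BJ)/def2-SVP. In those terms, the bond order of C1-C3 at the transition state, 0.37, and that of C5-S4, 0.34, are about the same. C1-C3 has covered 39% of the way to its product bond order at the transition state, and C5-S4 has covered 35% of the way to its product bond order. C1-C3 and C5-S4 are about equally far along at the transition state. Along the path the bonds change in one stage.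

And the bonds being rebuilt inside the old skeleton? The same structure has a C3-S4 bond order of 1.40 at the transition state, beside a C9-C7 bond order of 1.27. Where, then, does the point stand on the path? The saddle point is early, and on average the two forming bonds stand at 37% of their change in bond order at the transition state.

Does charge actually move between the partners at the saddle point, and in which direction? Partner A has given up 0.18 e of charge at the transition state, and partner B has taken up 0.18 e of charge at the transition state.

Only now comes the question of height. The setting, unless another is named: electronic energy, ωB97M-V/def2-TZVP//B3LYP-D3(BJ)/def2-SVP, the gas phase, with a barrier measured from the separated molecules. The calculation gives a 13.8 kcal/mol barrier in electronic energy above the separated molecules at ωB97M-V/def2-TZVP//B3LYP-D3(BJ)/def2-SVP in the gas phase. What does it cost to bend each partner into shape? Here the electronic distortion energy of partner B at B3LYP-D3(BJ)/def2-SVP in the gas phase, 9.8 kcal/mol, is smaller than that of partner A, 15.8 kcal/mol. The 15.8 kcal/mol of electronic energy to distort partner A, the 9.8 kcal/mol of electronic energy to distort partner B and the electronic interaction energy of -18.3 kcal/mol between them add up to the barrier of 7.3 kcal/mol in electronic energy above the separated molecules at B3LYP-D3(BJ)/def2-SVP in the gas phase. Where does the step end? The two sides are separated by a reaction energy that comes to -39.2 kcal/mol in electronic energy between the separate, relaxed molecules of the two sides at ωB97M-V/def2-TZVP//B3LYP-D3(BJ)/def2-SVP in the gas phase.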